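In `O=[C:4]=[CH:8]F.C[Si](C)(C)CC[CH:1]=[O:6]>>C[Si](C)(C)CC[C@H:1]1[C@H:8](F)[C:4](=O)[O:6]1` the bonds to be made are C8-C1 and C4-O6, while C8-C4 and C1-O6 each drops to a single bond. The step drawn here, read from left to right, is a [2+2] cycloaddition of a ketene with a carbonyl compound to a beta-lactone. The drawn change breaks no bond outright: each of the two molecules keeps its skeleton and gains a link to the other. The ketene is fluoroketene, `O=[C:4]=[CH:8]F`. In it C4 has two neighbours, carrying a double bond to its terminal oxygen and a double bond to C8. C8 bears one fluorine and one hydrogen. The aldehyde is `C[Si](C)(C)CC[CH:1]=[O:6]`. Its carbonyl carbon C1 bears one hydrogen and a double bond to O6, and it is attached to a chain of two methylene groups. The other end of that chain is attached to a silicon atom carrying three methyl groups, a trimethylsilyl group, and none of the bonds of the chain or of the silicon changes in this step. The labels pair the atoms across the two molecules: the fluorine-bearing carbon C8 is joined to the aldehyde carbon C1, and the ketene carbon C4 is joined to the aldehyde oxygen O6. The terminal oxygen on C4 keeps its double bond as drawn. What is new in the product, `C[Si](C)(C)CC[C@H:1]1[C@H:8](F)[C:4](=O)[O:6]1`, is a four-membered ring of C1, C8, C4 and O6, a cyclic ester in which O6 now bridges C1 and C4. C8 now bears fluorine, hydrogen and two ring carbons, and C1 bears hydrogen and the silylated chain. C1 and C8 are stereocentres, and the drawn structure defines the configuration of each. The geometries come from B3LYP-D3(BJ)/def2-SVP; the barriers, electronic energies in the gas phase, count from the separated molecules. 11.4 kcal/mol at M06-2X/def2-TZVP, 10.2 kcal/mol at ωB97M-V/def2-TZVP: this step's barrier moves by -1.2 kcal/mol between the two. That move has a median of -0.9 kcal/mol in its class (357 steps computed alike) and runs from -1.3 kcal/mol to 0.0 kcal/mol in eight of ten: this step lies inside that span. What to allow for on a next step of this class computed alike: 0.9 kcal/mol around the barrier at M06-2X/def2-TZVP with the class's median added, as in eight of ten or more of these steps. On this step itself 11.4 kcal/mol with the median added gives 10.5 kcal/mol, 0.3 kcal/mol from the 10.2 kcal/mol at ωB97M-V/def2-TZVP: within that allowance.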